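`CC(C)/[CH:2]=[S+:3]/[O-:9].C/[CH:4]=[CH:1]\c1ccoc1>>CC(C)[C@@H:2]1[S:3][O:9][C@H:4](C)[C@@H:1]1c1ccoc1`

`CC(C)/[CH:2]=[S+:3]/[O-:9].CC/[CH:1]=[CH:4]\C>>CC[C@@H:1]1[C@H:2](C(C)C)[S:3][O:9][C@@H:4]1C`

Read from left to right, both reactions drawn here are of one class: each is a 1,3-dipolar cycloaddition of a sulfine (a thiocarbonyl oxide) to an alkene.

Both reactions start from the same sulfine, and in both the same labelled atoms do the work. The sulfine carries an isopropyl group on C2; C2 is double-bonded to S3, and S3 holds O9, with a formal plus charge on S3 and a formal minus charge on O9. The partner in each case is an open-chain alkene with its double bond between C1 and C4, and C4 bears a methyl group. Two bonds form: C2-C1 and O9-C4. C2-S3 drops to a single bond, and C1-C4 drops to a single bond. S3 stays bonded to O9, and the product carries no formal charges. The one change is the group on C1, an atom that gains a bond. In the 3-furyl member that group is a furan ring, a five-membered ring of four carbons and one oxygen, attached to C1 through a ring carbon. In the ethyl member it is a plain two-carbon chain. Each product is a saturated ring of five atoms: C2, S3, O9, C4 and C1. It holds the isopropyl group on C2, the methyl group on C4 and the member's own group on C1, and the furan ring of the 3-furyl member stays intact.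

Every barrier below is an electronic energy in the gas phase; the zero of both barriers is the separated molecules; no lower barrier is named where the two lie within 1.0 kcal/mol; no structure is optimised anew for either level: the geometries are those of B3LYP-D3(BJ)/def2-SVP.

The 3-furyl member comes to a barrier of 19.6 kcal/mol at B3LYP/def2-SVP, the ethyl member to one of 20.4 kcal/mol, a gap of 0.8 kcal/mol: too close to call.

At B3LYP-D3(BJ)/def2-SVP the calculation gives 6.7 kcal/mol for the 3-furyl member and 9.1 kcal/mol for the ethyl member: the two lie 2.4 kcal/mol apart, and the 3-furyl member has the lower barrier.

From B3LYP/def2-SVP to B3LYP-D3(BJ)/def2-SVP the 3-furyl member's barrier moves by -12.9 kcal/mol and the ethyl member's by -11.3 kcal/mol; the gap, the ethyl member's barrier less the 3-furyl member's, goes from +0.8 kcal/mol to +2.4 kcal/mol: a move of 1.6 kcal/mol.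

Among 436 counted pairs that 356 reactions of the class form, 10.2 kcal/mol is the median size of a barrier's move and 0.6 kcal/mol that of a gap's; eight of ten gaps move by 1.1 kcal/mol or less; where the gap is called at B3LYP/def2-SVP, in 280 pairs, the order holds at B3LYP-D3(BJ)/def2-SVP in 250, turns in none and is too close to call in 30; this pair is one of those counted.

When a further pair of the class is taken up, what the gap is at B3LYP/def2-SVP serves as the estimate at B3LYP-D3(BJ)/def2-SVP, and eight of ten stay within 1.1 kcal/mol of that; the barriers themselves move at least twice as far: 10.2 kcal/mol in the median against 0.6 kcal/mol; what is counted is what the change of level does to a pair's gap, not the error of either level.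

This pair's gap moves by 1.6 kcal/mol, beyond the allowance of 1.1 kcal/mol; and an order that cannot be called at B3LYP/def2-SVP is called at B3LYP-D3(BJ)/def2-SVP: the lower barrier is the 3-furyl member's.

How often such an estimate holds was counted on some computed cases of the class; for further cases it may hold less often.

Oxidised sulfur needs a larger basis than def2-SVP. Outside that comparison, on the same geometries, the more reliable ωB97M-V/def2-TZVP gives barriers of 17.9 kcal/mol for the 3-furyl member and 20.0 kcal/mol for the ethyl member.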